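`C[Si](C)(C)O[C:5]1=[CH:1][CH2:9][S:4](=O)(=O)[C@@H:3]1C`

A methyl group and a hydrogen sit on C3, two hydrogens sit on C9, and two oxygens sit on S4 in the step drawn as `C[Si](C)(C)O[C:5]1=[CH:1][CH2:9][S:4](=O)(=O)[C@@H:3]1C>>C[Si](C)(C)O/[C:5](=[CH:3]/C)[CH:1]=[CH2:9].O=[S:4]=O`.

The step drawn here, read from left to right, is a cheletropic loss of sulfur dioxide from a 3-sulfolene to a diene.

What is the reactant? It is a five-membered cyclic sulfone with one carbon-carbon double bond in its ring. S4 is joined to C3 and C9, and C3 is a stereocentre. The double bond is C5-C1. C5 stands next to C3 and bears a trimethylsilyloxy group, while C1 carries one hydrogen.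

Which bonds change? Two bonds break, C3-S4 and C9-S4. C5-C1 drops to a single bond, C3-C5 rises to a double bond, and C1-C9 rises to a double bond.

What comes out? S4 leaves with its two oxygens as sulfur dioxide. The other product is a diene whose chain runs C9, C1, C5, C3 and on to the methyl group, with a methylene end at C9.

Every barrier is taken from the reactant at its lowest located minimum; every barrier here is an electronic energy at B3LYP-D3(BJ)/def2-SVP; a solvent model enters by single points alone, on the geometries optimised in the gas phase.

For this step the calculation gives a barrier of 18.8 kcal/mol in the gas phase and of 19.7 kcal/mol in a conductor-like polarizable continuum model of toluene, a shift of +0.9 kcal/mol with the change of medium.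

Taking the 494 counted steps of the class together, the shifts centre on a median of +0.7 kcal/mol, with eight of ten inside +0.1 kcal/mol to +1.2 kcal/mol; this step belongs to those counted and lies within that span.

As for a further step of this class, add 0.7 kcal/mol to its barrier in the gas phase to estimate the one in the conductor-like model of toluene; that estimate has a margin of 0.6 kcal/mol, the span's greatest distance from the median; what the margin covers is the shift's spread among the counted steps, not a model's error; at 0.6 kcal/mol the margin is over half of the median's 0.7 kcal/mol: the rule says which way the barrier shifts rather than how far.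

For the step at hand, 18.8 kcal/mol plus 0.7 kcal/mol gives 19.5 kcal/mol, and the calculation in the conductor-like model of toluene has 19.7 kcal/mol, a distance of 0.2 kcal/mol, inside the margin; without the 0.7 kcal/mol of the rule the gap is 0.9 kcal/mol. This step's gas-phase barrier is better taken from ωB97M-V/def2-TZVP, which on the same geometries gives 35.1 kcal/mol.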